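`O=[N+]([O-])[C:4](CCC/[CH:7]=[CH:5]/[CH:8]=[CH2:3])=[CH2:9]`

C3-C9 and C7-C4 are the two new bonds, and the product draws each as a carbon-carbon single bond. C3-C8, C5-C7 and C9-C4 each drop to a single bond, and C8-C5 rises to a double bond. Nothing is broken outright. The nitro group stays on C4, and a chain of three methylene groups links C4 to C7, so all six reacting carbons belong to one molecule, `C=C/C=C/CCCC(=C)[N+](=O)[O-]`. The product `O=[N+]([O-])[C@@]12CCC=C[C@H]1CCC2` holds a six-membered ring fused to a five-membered ring. The transition state between them has the shape trans.

How high is that saddle point, and which figure is meant when someone asks for "the barrier"? A starting convention is needed. The level is ωB97M-V/def2-TZVP//B3LYP-D3(BJ)/def2-SVP in the gas phase and the energies are given in electronic energy, unless something else is named; a barrier is counted from the reactant at its lowest located minimum. For this ring closure, the calculation gives a barrier of 22.7 kcal/mol in electronic energy above the reactant at its lowest located minimum at ωB97M-V/def2-TZVP//B3LYP-D3(BJ)/def2-SVP in the gas phase.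

What does zero-point energy do to that figure? With it included, the climb comes out as a barrier of 23.5 kcal/mol in electronic energy with zero-point energy above the reactant at its lowest located minimum at ωB97M-V/def2-TZVP//B3LYP-D3(BJ)/def2-SVP in the gas phase. Put as a shift, going from electronic energy to electronic energy with zero-point energy at B3LYP-D3(BJ)/def2-SVP in the gas phase moves the barrier, counted from the reactant at its lowest located minimum, by 0.8 kcal/mol, which counts as about the same.

What, then, is the enthalpy of activation? It is the heat content of the transition state minus that of the reactant, taken at constant pressure. This ring closure has a barrier of 22.2 kcal/mol in enthalpy above the reactant at its lowest located minimum at ωB97M-V/def2-TZVP//B3LYP-D3(BJ)/def2-SVP in the gas phase. As a shift, going from electronic energy to enthalpy at B3LYP-D3(BJ)/def2-SVP in the gas phase moves the barrier, counted from the reactant at its lowest located minimum, by 0.5 kcal/mol, which counts as about the same.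

Where does the free energy place the same saddle point? With every mode treated as harmonic, the step has a barrier of 26.8 kcal/mol in free energy (harmonic, 1 atm) above the reactant at its lowest located minimum at ωB97M-V/def2-TZVP//B3LYP-D3(BJ)/def2-SVP in the gas phase. Seen as a shift, going from electronic energy to free energy (harmonic, 1 atm) at B3LYP-D3(BJ)/def2-SVP in the gas phase raises the barrier, counted from the reactant at its lowest located minimum, by 4.1 kcal/mol.

What becomes of the figure when the low modes get their own treatment? The ring closure then shows a barrier of 25.4 kcal/mol in free energy (low modes after Grimme, 1 atm) above the reactant at its lowest located minimum at ωB97M-V/def2-TZVP//B3LYP-D3(BJ)/def2-SVP in the gas phase. In terms of the shift, going from electronic energy to free energy (low modes after Grimme, 1 atm) at B3LYP-D3(BJ)/def2-SVP in the gas phase raises the barrier, counted from the reactant at its lowest located minimum, by 2.8 kcal/mol.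

One question remains: what does the choice of standard state do to these free energies? With harmonic modes and a molar standard state, the step has a barrier of 26.8 kcal/mol in free energy (harmonic, 1 M) above the reactant at its lowest located minimum at ωB97M-V/def2-TZVP//B3LYP-D3(BJ)/def2-SVP in the gas phase. With the low modes after Grimme and that same standard state, it has a barrier of 25.4 kcal/mol in free energy (low modes after Grimme, 1 M) above the reactant at its lowest located minimum at ωB97M-V/def2-TZVP//B3LYP-D3(BJ)/def2-SVP in the gas phase.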